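Which groups sit on the reacting atoms of `c1ccc(C/[C:8](=[O+:3]/[O-:6])[CH2:4]c2ccccn2)nc1>>c1ccc(C/[C:8]([O:3][OH:6])=[CH:4]\c2ccccn2)nc1`? C8 is the central carbon of a carbonyl oxide: it carries O3 by a double bond, and O3, with a formal positive charge, carries O6, with a formal negative charge. The other two substituents on C8 are methylene groups, and each of them bears a pyridine ring through the ring carbon next to the ring nitrogen. C4 is one of these methylene carbons, and H4 is one of its two hydrogens.

The step drawn here, read from left to right, is a 1,4-shift of a hydrogen from the syn alkyl group of a carbonyl oxide to its end oxygen.

Where do the two ends of this shift lie? C4, C8, O3 and O6 make up an open chain as drawn, with H4 on C4 at one end of it and O6 as the other end.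

Which bonds change between these atoms? The H4-C4 bond breaks and the H4-O6 bond forms. The C4-C8 bond rises to a double bond, and the C8-O3 bond drops to a single bond.

What is new in the product, `[OH:6][O:3]/[C:8](=[CH:4]/c1ccccn1)Cc1ccccn1`? C8 now bears a hydroperoxy group through O3, with the former H4 on O6 at its end, and the formal charges on O3 and O6 are gone. C4 now bears one hydrogen beside its pyridine ring.

In this class one molecule passes through the saddle point; its barriers here are measured from the reactant at its lowest located minimum, at B3LYP-D3(BJ)/def2-SVP, gas phase, on that level's own geometries and harmonic frequencies. Zero-point energy is what a molecule's vibrations keep at absolute zero; a barrier takes in its change from starting point to saddle point. For this step the calculation gives 15.4 kcal/mol in electronic energy and 12.5 kcal/mol with zero-point energy: its correction is -2.9 kcal/mol. In the 52 steps counted for this class the median correction is -2.7 kcal/mol, four in five from -3.1 kcal/mol to -2.4 kcal/mol; this step's correction lies inside that range. On a further step of the class take 2.7 kcal/mol off the electronic barrier and keep a margin of 0.4 kcal/mol: that held in at least four of five counted steps. For this step the median correction gives 12.7 kcal/mol, the computed barrier 12.5 kcal/mol: a gap of 0.2 kcal/mol, inside the margin.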